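In the step `FC(F)(F)c1cccc([C:8](=[S:9])[O:7][c:4]2ccccc2)c1>>FC(F)(F)c1cccc([C:8]([S:9][c:4]2ccccc2)=[O:7])c1`, which bonds are made and broken, what sits at the reacting atoms, and what margin belongs on a further step of its class?

C4-S9 has to form and C4-O7 has to break. As drawn, from left to right, this step is a 1,3 shift of an aryl group from oxygen to sulfur in O-aryl thiono compounds.

The reactant `FC(F)(F)c1cccc([C:8](=[S:9])[O:7][c:4]2ccccc2)c1` is a neutral thiono ester, with no formal charge on any atom. C8 is its thiocarbonyl carbon: it bears a double bond to S9, a single bond to O7 and a single bond to a carbon of a benzene ring. That ring carries the trifluoromethyl group meta to C8. O7 is the bridging atom, bonded to C8 and to C4, and S9 is terminal, bonded to C8 alone. C4 belongs to a second benzene ring, an unsubstituted phenyl group. It bears no hydrogen: its three neighbours are two ring carbons and O7.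

The product `[O:7]=[C:8]([S:9][c:4]1ccccc1)c1cccc(C(F)(F)F)c1` is a neutral thioester, again with no formal charge on any atom. In this molecule S9 is the bridging atom, bonded to C8 and to C4, and O7 is terminal, bonded to C8 alone. C4 passes from O7 to S9, and its three neighbours are now two ring carbons and S9. O7-C8 rises to a double bond, which makes C8 a carbonyl carbon. C8-S9 drops to a single bond.

The energies are electronic, in the gas phase; the two levels differ in how the energy is computed, not in the structures: the geometries are those of B3LYP-D3(BJ)/def2-SVP; each reaction energy is taken between the reactant and the product, each at its lowest located minimum. This step's reaction energy reads -9.0 kcal/mol at B3LYP-D3(BJ)/def2-SVP and -11.7 kcal/mol at B3LYP-D3(BJ)/def2-TZVP: a shift of -2.7 kcal/mol. Over 253 counted steps of this class, shifts run from -2.9 kcal/mol to -2.2 kcal/mol in eight cases of ten, with a median of -2.4 kcal/mol; among those counted, this step lies inside that span. As to a further step of the class, the estimate of the reaction energy at B3LYP-D3(BJ)/def2-TZVP is the value at B3LYP-D3(BJ)/def2-SVP less 2.4 kcal/mol, allowing 0.5 kcal/mol, as far as that span reaches from the median; the margin is on the shift between the two levels alone, not on how accurate either level is. Worked on this step, -9.0 kcal/mol less 2.4 kcal/mol makes -11.4 kcal/mol; the calculation at B3LYP-D3(BJ)/def2-TZVP has -11.7 kcal/mol; the difference, 0.3 kcal/mol, is inside the margin; the rule aside, 2.7 kcal/mol separates the value at B3LYP-D3(BJ)/def2-SVP from the value at B3LYP-D3(BJ)/def2-TZVP.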